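`C[Se@:9](=[O:7])[C@:1]1(C2CCCC2)CC[CH2:5]1`

Start with what sits on C1 and on its ring neighbour C5 in the reaction as drawn: `C[Se@:9](=[O:7])[C@:1]1(C2CCCC2)CC[CH2:5]1>>C[Se:9][OH:7].C1CCC([C:1]2=[CH:5]CC2)C1`. The step drawn here, read from left to right, is a selenoxide syn elimination.

What do you find on C1? It has two ring bonds, a cyclopentyl group and the selenium atom Se9. Se9 carries a methyl group and the doubly bonded oxygen O7. And C5? It is a methylene carbon of the same cyclobutane, and one of its two hydrogens is H5.

Which bonds change? H5 passes from C5 to O7, so H5-C5 breaks and H5-O7 forms. C1-Se9 breaks as well, Se9-O7 drops to a single bond, and C5-C1 rises to a double bond.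

What comes out? You get two molecules. One is the selenenic acid `C[Se:9][OH:7]`, where Se9 carries the methyl group and O7 carries the former H5. The other is the cyclobutene `[CH:5]1=[C:1](C2CCCC2)CC1`, with the cyclopentyl group on C1 and a single hydrogen on C5.

Barriers are told in electronic energy, at B3LYP-D3(BJ)/def2-SVP; a solvent model enters by single points alone, on the geometries optimised in the gas phase; a barrier is counted from the reactant at its lowest located minimum. This step has a barrier of 20.2 kcal/mol in the gas phase and one of 21.6 kcal/mol in a conductor-like polarizable continuum model of toluene, a shift of +1.4 kcal/mol with the change of medium. Across the 134 steps counted in this class, this change of medium moves the barrier by +1.1 kcal/mol in the median; +0.4 kcal/mol to +1.5 kcal/mol covers eight of ten steps; this step is one of the counted; it lies within that span. Where a further step of this class comes in, the class's rule gives that step's barrier in the conductor-like model of toluene as the one in the gas phase plus 1.1 kcal/mol, plus or minus 0.7 kcal/mol, the farthest that the span runs from its median; such a margin leaves the continuum model's own error aside; at 0.7 kcal/mol the margin is over half of the median's 1.1 kcal/mol: the rule says which way the barrier shifts rather than how far. For the step at hand, 20.2 kcal/mol plus 1.1 kcal/mol gives 21.3 kcal/mol; computed in the conductor-like model of toluene, the barrier is 21.6 kcal/mol, and that leaves 0.3 kcal/mol, inside the margin; had nothing been added, 1.4 kcal/mol would lie between the two. This step's gas-phase barrier is better taken from ωB97M-V/def2-TZVP, which on the same geometries gives 28.0 kcal/mol.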